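Read as drawn, `C[CH2:5][O:2][CH2:1][CH:6]=[O:7]` is an ether whose oxygen O2 carries two different carbon arms. On one side stands the methylene C5, which bears a methyl group; on the other the methylene C1, which is joined directly to the aldehyde carbon C6. C6 in turn holds the hydrogen H6 and the carbonyl oxygen O7. The products are three small molecules: `[C-:6]#[O+:7]`, `C[CH3:5]` and `[CH2:1]=[O:2]`. Setting the two sides of the equation against each other tells which bonds have to change. Ethane contains C5 and H6, so C5-H6 forms, and C6-H6 breaks to supply that hydrogen. C5-O2 breaks, which frees the ethyl carbon from the ether oxygen, and C1-C6 breaks, which separates the aldehyde carbon from its neighbour. What remains of the ether is O2 and C1, and O2-C1 rises to a double bond in formaldehyde, while C6-O7 rises to a triple bond in carbon monoxide. One bond forms and three break in the same step.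

At the saddle point, five of the six named atoms form a ring, and one bond that changes lies outside it. The saddle point and the minima on both sides of it were optimised at B3LYP-D3(BJ)/def2-SVP in the gas phase; the other levels enter as single points on those geometries.

Two questions are open for a fragmentation of this kind. How high is the barrier for taking one molecule apart into three in a single step? And by how much does that number differ when another level is applied to the same set of geometries?

A convention is needed at this point: barriers are counted from the minimum at the reactant end of the path; unless something else is named they are given in electronic energy, in the gas phase, at B3LYP-D3(BJ)/def2-SVP.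

The shifts are taken in order, starting with the level that shares the basis set of the geometry's own. Set against B3LYP-D3(BJ)/def2-SVP, B3LYP/def2-SVP//B3LYP-D3(BJ)/def2-SVP moves the barrier, counted from the minimum at the reactant end of the path, by 0.6 kcal/mol, which counts as about the same, both in electronic energy in the gas phase. Next in the series, set against B3LYP-D3(BJ)/def2-SVP, M06-2X/def2-TZVP//B3LYP-D3(BJ)/def2-SVP raises the barrier, counted from the minimum at the reactant end of the path, by 9.8 kcal/mol, both in electronic energy in the gas phase. For the remaining level, set against B3LYP-D3(BJ)/def2-SVP, ωB97M-V/def2-TZVP//B3LYP-D3(BJ)/def2-SVP raises the barrier, counted from the minimum at the reactant end of the path, by 7.0 kcal/mol, both in electronic energy in the gas phase.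

The shifts being stated, the barriers themselves can be set down in the same order of levels: on the geometries optimised at B3LYP-D3(BJ)/def2-SVP, the saddle point's and those of the minima on both sides, the barrier in electronic energy above the minimum at the reactant end of the path in the gas phase comes to 70.0 kcal/mol at B3LYP-D3(BJ)/def2-SVP, 70.6 kcal/mol at B3LYP/def2-SVP, 79.8 kcal/mol at M06-2X/def2-TZVP and 77.1 kcal/mol at ωB97M-V/def2-TZVP.

The reaction energies are a separate matter, since they concern the two ends of the path. At the geometry's own level the calculation yields a 10.8 kcal/mol reaction energy in electronic energy between the minima at the two ends of the path at B3LYP-D3(BJ)/def2-SVP in the gas phase. The single points give a 9.7 kcal/mol reaction energy in electronic energy between the minima at the two ends of the path at B3LYP/def2-SVP//B3LYP-D3(BJ)/def2-SVP in the gas phase. Then comes an 8.2 kcal/mol reaction energy in electronic energy between the minima at the two ends of the path at M06-2X/def2-TZVP//B3LYP-D3(BJ)/def2-SVP in the gas phase. The series closes with a 5.4 kcal/mol reaction energy in electronic energy between the minima at the two ends of the path at ωB97M-V/def2-TZVP//B3LYP-D3(BJ)/def2-SVP in the gas phase.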